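Let us read the bonds off the step on the board: `FC(F)(F)[C:7]#[N+:4][O-:3].COC[C:6]#[CH:9]>>COC[c:6]1[o:3][n:4][c:7](C(F)(F)F)[cH:9]1`. C7-C9 forms, O3-C6 forms, and no drawn bond breaks outright. On the left, C7 and N4 are joined by a triple bond, N4 carries a formal positive charge and O3 a formal negative charge. In the other molecule, C6 and C9 are joined by a triple bond; C6 carries the methoxymethyl group and C9 carries one hydrogen. C7 carries the trifluoromethyl group. O3, N4, C7, C9 and C6 close into a ring of five atoms in the product.

The step drawn here, read from left to right, is a 1,3-dipolar cycloaddition of a nitrile oxide to an alkyne.

We have one saddle point to discuss, and we put three questions beside it. How high is its barrier? In which kind of energy do we quote that barrier? From which zero do we count it?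

One convention goes on the board now: unless something else is named, an energy here is an electronic energy at ωB97M-V/def2-TZVP on geometries from B3LYP-D3(BJ)/def2-SVP in the gas phase and a barrier is counted from the separated molecules. For this saddle point the calculation finds a barrier that comes to 11.1 kcal/mol in electronic energy above the separated molecules at ωB97M-V/def2-TZVP//B3LYP-D3(BJ)/def2-SVP in the gas phase. We take that bare electronic energy as our reference line and walk through the other kinds of energy, one at a time.

Zero-point energy comes in next, and we write down a barrier that comes to 11.5 kcal/mol in electronic energy with zero-point energy above the separated molecules at ωB97M-V/def2-TZVP//B3LYP-D3(BJ)/def2-SVP in the gas phase. With enthalpy the entry is a barrier that comes to 11.3 kcal/mol in enthalpy above the separated molecules at ωB97M-V/def2-TZVP//B3LYP-D3(BJ)/def2-SVP in the gas phase.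

The free energy of activation is the Gibbs free energy of the transition state minus that of the starting point of the count. The harmonic treatment brings a barrier that comes to 23.4 kcal/mol in free energy (harmonic, 1 atm) above the separated molecules at ωB97M-V/def2-TZVP//B3LYP-D3(BJ)/def2-SVP in the gas phase. Treating the low modes after Grimme, we arrive at a barrier that comes to 24.3 kcal/mol in free energy (low modes after Grimme, 1 atm) above the separated molecules at ωB97M-V/def2-TZVP//B3LYP-D3(BJ)/def2-SVP in the gas phase. Now we change the standard state, and the harmonic entry reads as a barrier that comes to 21.5 kcal/mol in free energy (harmonic, 1 M) above the separated molecules at ωB97M-V/def2-TZVP//B3LYP-D3(BJ)/def2-SVP in the gas phase. The entry with the low modes after Grimme stands as a barrier that comes to 22.4 kcal/mol in free energy (low modes after Grimme, 1 M) above the separated molecules at ωB97M-V/def2-TZVP//B3LYP-D3(BJ)/def2-SVP in the gas phase.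

Up to now every number on the board is counted from the separated molecules. What happens if we count from the complex that the two partners form? From that zero we have a barrier that comes to 14.6 kcal/mol in electronic energy above the complex of the two partners at ωB97M-V/def2-TZVP//B3LYP-D3(BJ)/def2-SVP in the gas phase. Beside it we write a barrier that comes to 16.1 kcal/mol in free energy (low modes after Grimme, 1 atm) above the complex of the two partners at ωB97M-V/def2-TZVP//B3LYP-D3(BJ)/def2-SVP in the gas phase.

And how far apart do the two zeros lie? Counted from the complex of the two partners the barrier in electronic energy at B3LYP-D3(BJ)/def2-SVP in the gas phase is 5.4 kcal/mol higher than counted from the separated molecules. One caution: in a basis of this size each partner borrows the other's basis functions once the two are close, which lowers the complex and the transition state by a few kcal/mol against the separated molecules (basis-set superposition).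

Where does the step lead? The path has a reaction energy of -83.4 kcal/mol in electronic energy between the minima at the two ends of the path at B3LYP-D3(BJ)/def2-SVP in the gas phase. The step shows a reaction energy of -89.1 kcal/mol in electronic energy between the minima at the two ends of the path at ωB97M-V/def2-TZVP//B3LYP-D3(BJ)/def2-SVP in the gas phase.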